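Start with what is drawn, since everything else has to be argued from it: `C[Si](C)(C)[C@H:9]1[C:8](=O)[CH:3]=[C:6]1C1OCCO1>>C[Si](C)(C)/[CH:9]=[C:6](/C1OCCO1)[CH:3]=[C:8]=O`. The left side holds a four-membered ring. C9 bears the trimethylsilyl group and one hydrogen. C8 is the carbonyl carbon, bonded to C9. C6 bears a dioxolanyl group, which is an acetal, and is double bonded to C3, which bears one hydrogen.

What has to change to reach the right side? C8-C9 breaks. C3-C6 drops to a single bond. C6-C9 rises to a double bond, and C8-C3 rises to a double bond. The step drawn here, read from left to right, is an electrocyclic ring opening of a cyclobutenone to a vinylketene.

What should this cost? The forecaster reasoned that the silyl group should stabilise the radical-like or allylic character developing at C9. It reasoned that a bond to an electron-poor carbonyl carbon should also cleave more easily. The acetal on C6 was thought to help slightly by pushing electron density toward C8, but that mistakes it for a donor: it is joined through a saturated carbon and withdraws electrons inductively. The forecaster concluded that the barrier should lie somewhat below that of a bare cyclobutene opening.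

And the energy balance between the two sides? The forecaster judged that opening the ring should pay back roughly what the cumulated ketene costs. It expected the added conjugation and the silyl group to tip the balance slightly uphill, though it was mistaken to count conjugation that way, since any conjugation gained on opening stabilises the product.

Before any height means anything, the count has to be defined: what follows is electronic energy at ωB97M-V/def2-TZVP on geometries from B3LYP-D3(BJ)/def2-SVP in the gas phase wherever nothing else is named, with each barrier counted from the reactant at its lowest located minimum. How high does the saddle point sit, then? The calculation finds a barrier in electronic energy above the reactant at its lowest located minimum at ωB97M-V/def2-TZVP//B3LYP-D3(BJ)/def2-SVP in the gas phase that comes to 25.2 kcal/mol. The blind forecast of 27.0 kcal/mol for the barrier in electronic energy above the reactant at its lowest located minimum at ωB97M-V/def2-TZVP//B3LYP-D3(BJ)/def2-SVP in the gas phase lies 1.8 kcal/mol over the calculated value and counts as a hit.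

Is that number tied to where the count begins? Starting from where the path itself starts, the climb comes out as a barrier in electronic energy above the minimum at the reactant end of the path at ωB97M-V/def2-TZVP//B3LYP-D3(BJ)/def2-SVP in the gas phase that comes to 24.2 kcal/mol.

And how far does the height move when the functional changes? Keeping the structures of the saddle point and of the minima on both sides as B3LYP-D3(BJ)/def2-SVP gave them, the barrier in electronic energy above the reactant at its lowest located minimum in the gas phase is 23.6 kcal/mol at B3LYP-D3(BJ)/def2-SVP, 25.4 kcal/mol at M06-2X/6-311+G(d,p), 23.6 kcal/mol at PBE0-D3(BJ)/def2-TZVP, 26.4 kcal/mol at ωB97X-D/def2-TZVP and 25.2 kcal/mol at ωB97M-V/def2-TZVP. A sceptic will want each shift on its own, starting from the level that supplied the structures. Going from B3LYP-D3(BJ)/def2-SVP to M06-2X/6-311+G(d,p)//B3LYP-D3(BJ)/def2-SVP, in electronic energy in the gas phase, raises the barrier, counted from the reactant at its lowest located minimum, by 1.8 kcal/mol. In the next comparison, going from B3LYP-D3(BJ)/def2-SVP to ωB97X-D/def2-TZVP//B3LYP-D3(BJ)/def2-SVP, in electronic energy in the gas phase, raises the barrier, counted from the reactant at its lowest located minimum, by 2.8 kcal/mol. Lastly, going from B3LYP-D3(BJ)/def2-SVP to PBE0-D3(BJ)/def2-TZVP//B3LYP-D3(BJ)/def2-SVP, in electronic energy in the gas phase, moves the barrier, counted from the reactant at its lowest located minimum, by 0.0 kcal/mol, which counts as about the same.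

One question remains: where does the step lead, and at what energy? The path ends with a reaction energy in electronic energy between the minima at the two ends of the path at ωB97M-V/def2-TZVP//B3LYP-D3(BJ)/def2-SVP in the gas phase that comes to -0.6 kcal/mol. The step also has a reaction energy in electronic energy between the separate, relaxed molecules of the two sides at ωB97M-V/def2-TZVP//B3LYP-D3(BJ)/def2-SVP in the gas phase that comes to -2.0 kcal/mol. The calculation adds a reaction energy in electronic energy between the minima at the two ends of the path at B3LYP-D3(BJ)/def2-SVP in the gas phase that comes to -3.2 kcal/mol. The blind forecast of 3.0 kcal/mol for the reaction energy in electronic energy between the separate, relaxed molecules of the two sides at ωB97M-V/def2-TZVP//B3LYP-D3(BJ)/def2-SVP in the gas phase lies 5.0 kcal/mol over the calculated value.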